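In `[H]/N=[C:1](/[CH:5]=[C:3]=C)[N:7](C)C>>[H]/N=[C:1]1/[CH-:5][C:3](=C)[N+:7]1(C)C`, C1 carries three groups as drawn: an imine nitrogen with its one hydrogen, a dimethylamino group attached through N7, and an allene chain attached through C5. The bonds that change in this step: a carbon-nitrogen bond forms and a carbon-carbon double bond becomes a single bond; the members of its class, steps that start from one molecule, drawn from a public data set and recomputed here, share this pattern. The sorting looks at the changing bonds and at which of them share an atom, at nothing beyond in the molecule; the members hold up to 10 non-hydrogen atoms. The reactant is an open-chain amidine, with C1 as its amidine carbon and the allene as its third substituent. N7 bears two methyl groups and no hydrogen, and its third bond goes to C1. C5 bears one hydrogen and is double-bonded to C3, the middle carbon of the allene, and C3 is double-bonded in turn to a methylene end. Along the chain N7, C1, C5, C3, the two end atoms stand three bonds apart, so a bond between them closes a ring. In the step the new bond N7-C3 forms, and C5-C3 drops to a single bond. The product holds a four-membered ring made of N7, C1, C5 and C3. N7 now bears four carbon substituents and a formal positive charge, and C5 bears a formal negative charge beside its hydrogen. C3 holds the methylene end as an exocyclic double bond, and C1 holds the imine nitrogen in the same way. Barriers from the minimum at the reactant end of the path, in electronic energy, in the gas phase, on geometries optimised at B3LYP-D3(BJ)/def2-SVP. The barrier of this step: 34.2 kcal/mol at B3LYP-D3(BJ)/def2-SVP; 35.5 kcal/mol at ωB97M-V/def2-TZVP; the move, +1.3 kcal/mol. Among the 96 steps of its class computed alike the median move is -0.5 kcal/mol; between -3.4 kcal/mol and +2.8 kcal/mol lie eight of ten: this step lies inside that span. A small median move, -0.5 kcal/mol: the allowance is what to mind; take the barrier at B3LYP-D3(BJ)/def2-SVP of a next step computed alike and add the median of its class; the barrier at ωB97M-V/def2-TZVP should lie within 3.3 kcal/mol of that: the sum lay that near in eight of ten or more of the steps counted. This step's own barriers, 34.2 kcal/mol at B3LYP-D3(BJ)/def2-SVP and 35.5 kcal/mol at ωB97M-V/def2-TZVP, differ by 1.3 kcal/mol; the class's median added gives a sum of 33.7 kcal/mol, 1.8 kcal/mol away: within the allowance; on this step the median added makes the miss larger, not smaller. This step is itself among the 96 steps counted.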